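`C[C:2]1=[C:5](c2ccncc2)[O:3][C:4](=[O:10])[C:1]1=[O:9]`

Every member of this series is drawn with the same five-membered ring: a methyl group on C2, a ketone carbonyl at C1, a lactone carbonyl at C4 bearing O10, and the ring oxygen O3 between C4 and C5. C1 and C4 are bonded to each other, and C2-C5 is the double bond of the ring. The group that varies stands on C5, which is bonded to O3 and to C2. The five rings are the 4-pyridyl member `C[C:2]1=[C:5](c2ccncc2)[O:3][C:4](=[O:10])[C:1]1=[O:9]`, the ethoxycarbonyl member `CCOC(=O)[C:5]1=[C:2](C)[C:1](=[O:9])[C:4](=[O:10])[O:3]1`, the acetyl member `CC(=O)[C:5]1=[C:2](C)[C:1](=O)[C:4](=[O:10])[O:3]1`, the 3,5-difluorophenyl member `C[C:2]1=[C:5](c2cc(F)cc(F)c2)[O:3][C:4](=[O:10])[C:1]1=[O:9]` and the methoxycarbonyl member `COC(=O)[C:5]1=[C:2](C)[C:1](=[O:9])[C:4](=[O:10])[O:3]1`. Two of them attach an aryl ring to C5 through a ring carbon: in the 4-pyridyl member the nitrogen stands opposite that carbon, and in the 3,5-difluorophenyl member the two fluorine atoms stand meta to it. The other three attach a carbonyl carbon to C5: two esters, one ethyl and one methyl, and the methyl ketone of the acetyl member.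

All five undergo one change, drawn here for the 4-pyridyl member: `C[C:2]1=[C:5](c2ccncc2)[O:3][C:4](=[O:10])[C:1]1=[O:9]>>C[C:2]([C:5](c1ccncc1)=[O:3])=[C:1]=[O:9].[C-:4]#[O+:10]`. O3-C4 and C4-C1 break, and C4 leaves with O10 as carbon monoxide. O3-C5 rises to a double bond, C1-C2 rises to a double bond, C4-O10 rises to a triple bond and C2-C5 drops to a single bond. Both breaking bonds belong to C4. The varied group stands on neither of them, but its carbon neighbour C5 is bonded to O3, one end of O3-C4. The open product is a ketene that carries the varied group on a new ketone carbon at C5.

From these structures the forecaster reasoned that the barrier would depend on how well the group on C5 supports the ketone forming there. It reasoned that a group able to share pi density with the forming carbonyl should lower the barrier, and it expected both aryl rings to do this. The forecaster expected the 3,5-difluorophenyl member to have the lowest barrier because its ring should withdraw mainly through the bond framework and should keep its pi system free to donate into C5. The 4-pyridyl ring should be a somewhat stronger pi acceptor through its nitrogen, so the forecaster expected that member just above. The forecaster argued that the three carbonyl groups would put two adjacent carbonyl units at C5 in the product and would suffer dipole repulsion there; it expected these members above both aryl members. The forecaster expected the two esters below the acetyl group because an alkoxy oxygen should feed density back into its carbonyl. Ethoxy should be marginally the stronger donor, so the forecaster expected ethoxycarbonyl just below methoxycarbonyl. The forecaster judged the acetyl group the strongest pure acceptor and expected the highest barrier for it.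

The level is ωB97M-V/def2-TZVP//B3LYP-D3(BJ)/def2-SVP in the gas phase and the energies are given in electronic energy, unless something else is named; a barrier is counted from the minimum at the reactant end of the path. As to the five barriers, the blind forecast that the barriers would rise in the order the 3,5-difluorophenyl member, the 4-pyridyl member, the ethoxycarbonyl member, the methoxycarbonyl member and the acetyl member stays open: the calculation does not settle it: in rising order of the barrier in electronic energy above the minimum at the reactant end of the path at ωB97M-V/def2-TZVP//B3LYP-D3(BJ)/def2-SVP in the gas phase: the ethoxycarbonyl member, 32.2 kcal/mol, and the methoxycarbonyl member, 32.2 kcal/mol, and the acetyl member, 32.4 kcal/mol, and the 3,5-difluorophenyl member, 32.6 kcal/mol, and the 4-pyridyl member, 32.6 kcal/mol, about the same. Across the series the calculation spans a range of 0.4 kcal/mol between the lowest and the highest value of the barrier in electronic energy above the minimum at the reactant end of the path at ωB97M-V/def2-TZVP//B3LYP-D3(BJ)/def2-SVP in the gas phase in the series.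

What does the ring opening cost overall? Formation of `CC(=C=O)C(=O)c1ccncc1` and carbon monoxide carries a reaction energy of 16.5 kcal/mol in electronic energy between the minima at the two ends of the path at ωB97M-V/def2-TZVP//B3LYP-D3(BJ)/def2-SVP in the gas phase for the 4-pyridyl member. Formation of `CCOC(=O)C(=O)C(C)=C=O` comes with a reaction energy of 15.6 kcal/mol in electronic energy between the minima at the two ends of the path at ωB97M-V/def2-TZVP//B3LYP-D3(BJ)/def2-SVP in the gas phase for the ethoxycarbonyl member. The acetyl product `CC(=O)C(=O)C(C)=C=O` arrives with a reaction energy of 15.0 kcal/mol in electronic energy between the minima at the two ends of the path at ωB97M-V/def2-TZVP//B3LYP-D3(BJ)/def2-SVP in the gas phase for the acetyl member. For `CC(=C=O)C(=O)c1cc(F)cc(F)c1` the calculation shows a reaction energy of 16.6 kcal/mol in electronic energy between the minima at the two ends of the path at ωB97M-V/def2-TZVP//B3LYP-D3(BJ)/def2-SVP in the gas phase for the 3,5-difluorophenyl member. The path to `COC(=O)C(=O)C(C)=C=O` has a reaction energy of 15.6 kcal/mol in electronic energy between the minima at the two ends of the path at ωB97M-V/def2-TZVP//B3LYP-D3(BJ)/def2-SVP in the gas phase for the methoxycarbonyl member.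

The two breaking bonds remain to be examined at the saddle points. By bond order is meant the Wiberg bond order in the IAO basis, by charge the IAO charge, at B3LYP-D3(BJ)/def2-SVP. Where on the path do the five saddle points lie? The transition state is late in all five members. Which of the two bonds to C4 has come further? O3-C4 is further along than C4-C1 at the transition state of the 4-pyridyl member. In numbers, O3-C4 stands at 80% of its change in bond order at the transition state of the 4-pyridyl member, and C4-C1 stands at 64% of its change in bond order. O3-C4 stands at 79% of its change in bond order at the transition state of the ethoxycarbonyl member, while C4-C1 stands at 60% of its change in bond order. O3-C4 stands at 79% of its change in bond order at the transition state of the acetyl member; C4-C1 stands at 63% of its change in bond order. Then, O3-C4 stands at 80% of its change in bond order at the transition state of the 3,5-difluorophenyl member, and C4-C1 stands at 65% of its change in bond order. In the calculation, O3-C4 stands at 79% of its change in bond order at the transition state of the methoxycarbonyl member, and C4-C1 stands at 60% of its change in bond order.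

The charges at the saddle points come next, member by member, with the ring oxygen in view. The calculation places a charge of -0.41 e on O3 at the transition state of the 4-pyridyl member, a charge of -0.39 e on O3 at the transition state of the ethoxycarbonyl member and a charge of -0.42 e on O3 at the transition state of the acetyl member. Beside these stand a charge of -0.42 e on O3 at the transition state of the 3,5-difluorophenyl member and a charge of -0.39 e on O3 at the transition state of the methoxycarbonyl member. At the carbon that departs, the optimised structures carry a charge of 0.26 e on C4 at the transition state of the 4-pyridyl member, a charge of 0.28 e on C4 at the transition state of the ethoxycarbonyl member and a charge of 0.26 e on C4 at the transition state of the acetyl member. Then come a charge of 0.26 e on C4 at the transition state of the 3,5-difluorophenyl member and a charge of 0.27 e on C4 at the transition state of the methoxycarbonyl member.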